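`C/[N+:9]([CH2-:2])=[CH:1]/[C:7](C)=O.OC[C:3]#[CH:5]`

Read off the drawings, the ylide `[CH2-:2]/[N+:9](C)=[CH:1]\[C:7](C)=O` has an acetyl group on C1, a methyl group on N9 and an unsubstituted methylene end at C2. Each partner is a terminal alkyne with a hydrogen on C5 and one group on C3: hydroxymethyl in `C#CCO`, methylthio in `C#CSC`. The hydroxymethyl member is drawn as `C/[N+:9]([CH2-:2])=[CH:1]/[C:7](C)=O.OC[C:3]#[CH:5]>>C[N:9]1[CH2:2][CH:5]=[C:3](CO)[C@@H:1]1[C:7](C)=O`, and the methylthio member as `C/[N+:9]([CH2-:2])=[CH:1]/[C:7](C)=O.CS[C:3]#[CH:5]>>CS[C:3]1=[CH:5][CH2:2][N:9](C)[C@@H:1]1[C:7](C)=O`. C1-C3 and C2-C5 are the two bonds that form. Each product is drawn as a five-membered ring holding one nitrogen atom. The comparison is clean in one respect: the ylide and the bonds that form are identical in both members, and only the group on C3 differs. That group sits directly on an atom that gains a bond.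

The forecaster pictured C2 as the nucleophilic end that would lead the attack on C5. It expected negative charge to gather on C3 in the transition state, and it reasoned that a group able to accommodate that charge would bring the barrier down. The forecaster judged hydroxymethyl to be essentially a neutral alkyl group offering no extra orbital interaction. It thought that the sulfur of the methylthio group would tolerate that charge and that its lone pairs would interact with the alkyne. It expected the methylthio member to have the lower barrier, and it guessed a size for the gap.

Unless something else is named, an energy here is an electronic energy at ωB97M-V/def2-TZVP on geometries from B3LYP-D3(BJ)/def2-SVP in the gas phase and a barrier is counted from the separated molecules. Concerning the order of the two members, the blind forecast that the methylthio member would have the lower barrier holds: the barrier in electronic energy above the separated molecules at ωB97M-V/def2-TZVP//B3LYP-D3(BJ)/def2-SVP in the gas phase for the methylthio member, 3.1 kcal/mol, is lower than that for the hydroxymethyl member, 4.5 kcal/mol. As for the size of the gap, the blind forecast of 2.0 kcal/mol for the gap by which the methylthio member would lie below the other, both barriers taken in electronic energy above the separated molecules at ωB97M-V/def2-TZVP//B3LYP-D3(BJ)/def2-SVP in the gas phase, came out 0.6 kcal/mol too large, which counts as a hit. Between the two members, the barrier in electronic energy above the separated molecules at ωB97M-V/def2-TZVP//B3LYP-D3(BJ)/def2-SVP in the gas phase of the methylthio member lies 1.4 kcal/mol below that of the hydroxymethyl member.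

At each transition state the questions go to C1-C3, at the carbon bearing the varied group, and then to C2-C5. The bond orders are of Wiberg's kind, in the IAO basis, at B3LYP-D3(BJ)/def2-SVP. The two members are about the same in the mean share of their change in bond order that the two forming bonds have made, the share of its change in bond order that C1-C3 has made, the share of its change in bond order that C2-C5 has made and the synchronicity, all at the transition state. Along the path, the transition state is early in both members.

Where the step ends, the reaction energy in electronic energy between the separate, relaxed molecules of the two sides at ωB97M-V/def2-TZVP//B3LYP-D3(BJ)/def2-SVP in the gas phase for the methylthio member, -73.0 kcal/mol, is higher than that for the hydroxymethyl member, -75.7 kcal/mol. One remaining comparison concerns the barriers themselves: the barrier in electronic energy above the separated molecules at B3LYP-D3(BJ)/def2-SVP in the gas phase for the hydroxymethyl member, 1.0 kcal/mol, is higher than that for the methylthio member, -1.2 kcal/mol.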